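The heavy atoms of the bonds to be made and broken are all labelled in the drawn reaction: `[BH3-:1][NH3+:6].C[C:9](C)=[N:3]c1c(F)c(F)c(F)c(F)c1F>>[BH2:1][NH2:6].C[CH:9](C)[NH:3]c1c(F)c(F)c(F)c(F)c1F`. The step drawn here, read from left to right, is a transfer of two hydrogens from an amine borane to an imine.

Start with the amine borane, `[BH3-:1][NH3+:6]`. Boron B1 bears three hydrogens, nitrogen N6 bears three hydrogens, and the two atoms are joined by B1-N6. As drawn, B1 has a formal minus charge and N6 a formal plus charge. Two of the six hydrogens take part: H1 on B1 and H6 on N6. The other four stay where they are.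

The imine is `C[C:9](C)=[N:3]c1c(F)c(F)c(F)c(F)c1F`. Its carbon C9 carries two methyl groups and is double-bonded to N3, and neither atom bears a hydrogen. The other substituent on N3 is a ring. That ring is six-membered and all carbon, with five fluorines, one on every ring carbon except the one attached to nitrogen. This molecule has no formal charges as drawn, and it shares no bond with the amine borane.

Now the changes. H6 leaves N6 and bonds to N3, so H6-N6 breaks and H6-N3 forms. H1 leaves B1 and bonds to C9, so B1-H1 breaks and H1-C9 forms. C9-N3 drops to a single bond.

New in `C[CH:9](C)[NH:3]c1c(F)c(F)c(F)c(F)c1F`: C9 bears the former H1 beside its two methyl groups, and N3 bears the former H6 beside the ring. In `[BH2:1][NH2:6]`, B1 and N6 have two hydrogens each and carry no formal charge as drawn.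

Barriers from the separated molecules, in electronic energy, in the gas phase, on geometries optimised at B3LYP-D3(BJ)/def2-SVP. This step's barrier is 2.4 kcal/mol at B3LYP-D3(BJ)/def2-SVP and 11.2 kcal/mol at ωB97M-V/def2-TZVP: it moves by +8.8 kcal/mol. Its class, 52 steps computed alike, has a median of +7.1 kcal/mol for that change, with eight of ten from +6.5 kcal/mol to +8.6 kcal/mol: this step lies over the upper end of that span. For a next step of this class computed alike: add the class's median to the barrier at B3LYP-D3(BJ)/def2-SVP and allow for 1.5 kcal/mol: in eight of ten or more of these steps the sum lay that near the barrier at ωB97M-V/def2-TZVP. For this step the sum is 9.5 kcal/mol and the barrier at ωB97M-V/def2-TZVP 11.2 kcal/mol: 1.7 kcal/mol apart, outside the allowance; taken as it is, the barrier at B3LYP-D3(BJ)/def2-SVP misses that at ωB97M-V/def2-TZVP by 8.8 kcal/mol; this step is itself among the 52 steps counted.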